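Which bonds have to be made and broken in `O=[S@:3](c1cccc(Cl)c1)[O:2][CH2:9][CH:4]=[CH2:7]>>O=[S@@:3](c1cccc(Cl)c1)([CH2:7][CH:4]=[CH2:9])=[O:2]`?

C7-S3 is the bond that has to be made, and C9-O2 is the bond that has to break. As drawn, from left to right, this step is a [2,3] rearrangement of an allyl sulfinate to an allyl sulfone.

On the left stands the sulfinate. S3 has three neighbours: a terminal oxygen, a phenyl ring with a chlorine at its meta position, and O2, the oxygen that links sulfur to the allyl chain. In that chain, C9 is a methylene carbon bound to O2, C4 carries one hydrogen, and C7 is a methylene end joined to C4 by a double bond.

On the right stands the sulfone, in which S3 has four neighbours: the same ring, two oxygens and C7. O2 is now a terminal oxygen, as O2-S3 rises to a double bond. The chain is attached at its other end: C7-C4 drops to a single bond, C4-C9 rises to a double bond, and C9 becomes the methylene end of the product's alkene. C4 stays the middle carbon of the chain, bound to neither heteroatom on either side. At the transition state, S3, O2, C9, C4 and C7 form a ring of five atoms.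

Electronic energies in the gas phase are used throughout; both levels are run on one set of geometries, from B3LYP-D3(BJ)/def2-SVP; reaction energies are differences between the reactant and the product, each at its lowest located minimum. From B3LYP-D3(BJ)/def2-SVP to ωB97M-V/def2-TZVP this step's reaction energy goes from 4.7 kcal/mol to -9.7 kcal/mol, a shift of -14.4 kcal/mol; the reaction energy's sign turns between the two levels. Within the class, over 97 counted steps, the median shift is -14.6 kcal/mol and eight of ten fall between -15.5 kcal/mol and -13.5 kcal/mol; this step is among those counted and lies inside that span. For a further step in this class, take 14.6 kcal/mol off its reaction energy at B3LYP-D3(BJ)/def2-SVP to estimate the one at ωB97M-V/def2-TZVP; the margin is 1.1 kcal/mol, that span's farthest reach from its median; the margin is on the shift between the two levels alone, not on how accurate either level is. For this step the rule yields 4.7 kcal/mol less 14.6 kcal/mol, that is -9.9 kcal/mol; the value computed at ωB97M-V/def2-TZVP is -9.7 kcal/mol, 0.2 kcal/mol away, inside the margin.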